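Which bonds have to be made and broken in `C[C:9]#[N+:8][O-:1].C/[N:5]=[CH:7]/CC(F)F>>C[C:9]1=[N:8][O:1][C@H:7](CC(F)F)[N:5]1C`? As drawn, from left to right, this step is a 1,3-dipolar cycloaddition of a nitrile oxide to an imine. You have two new bonds to make: C9-N5 forms and O1-C7 forms. And what has to give way? No atom leaves either molecule, and no bond is cut outright. C9-N8, a triple bond in the nitrile oxide, drops to a double bond, and N5-C7, the double bond of the imine, drops to a single bond.

What do you find at each reacting atom? Look at the nitrile oxide: C9 carries a methyl group, N8 a formal plus charge, and O1, its terminal atom, a formal minus charge. In the imine, N5 carries a methyl group, and C7 carries one hydrogen and a methylene that links it to a difluoromethyl group.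

And the product? It is one neutral molecule with a five-membered ring, running C9, N8, O1, C7, N5 and back to C9. The formal charges on N8 and O1 are gone. C7 is a stereocentre, drawn with one definite configuration, and its neighbours are O1, N5, hydrogen and the methylene.

Each reaction energy is taken between the separate, relaxed molecules of the two sides; the comparison is of electronic energies in the gas phase; one set of geometries, optimised at B3LYP-D3(BJ)/def2-SVP, serves both levels. This step's reaction energy reads -44.3 kcal/mol at M06-2X/def2-TZVP and -46.9 kcal/mol at ωB97M-V/def2-TZVP: a shift of -2.6 kcal/mol. Among the 74 steps counted for this class, the median shift is -2.8 kcal/mol and eight of ten fall between -3.5 kcal/mol and -1.8 kcal/mol; this step, one of those counted, lies inside that span. With a further step of this class in hand, the reaction energy at ωB97M-V/def2-TZVP is estimated as the one at M06-2X/def2-TZVP less 2.8 kcal/mol, usually to within 1.0 kcal/mol, as far as that span reaches from the median; that margin is on the change of level alone. On this step: -44.3 kcal/mol less 2.8 kcal/mol gives -47.1 kcal/mol; the calculation at ωB97M-V/def2-TZVP has -46.9 kcal/mol, 0.2 kcal/mol away, inside the margin.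

How often such an estimate holds was counted on some computed cases of the class; for further cases it may hold less often.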